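`CC(C)(C)[C@@H:3]([CH:5]=[CH2:2])[O:4][C:7](C(Cl)(Cl)Cl)=[NH:8]`

Six atoms form the ring in which the bonds change: N8, C7, O4, C3, C5 and C2, and in the calculation this ring is a chair at the transition state. In the reactant `[CH2:2]=[CH:5][C@@H:3]([O:4][C:7](=[NH:8])C(Cl)(Cl)Cl)C(C)(C)C`, O4 links C3 to C7. C3 carries the tert-butyl group and the vinyl group made of C5 and C2, while C7 carries the trichloromethyl group and is doubly bonded to N8.

Across the ring, N8-C2 forms and O4-C3 breaks. C7-O4 rises to a double bond and C3-C5 rises to a double bond; N8-C7 drops to a single bond and C5-C2 drops to a single bond. The product is `CC(C)(C)/C=C/CNC(=O)C(Cl)(Cl)Cl`.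

As drawn, from left to right, this step is a [3,3]-sigmatropic rearrangement of an allylic imidate to an amide (the Overman type).

One saddle point joins these two structures. How high is it, and does a single figure describe it? A height needs a convention, and barriers are counted from the reactant at its lowest located minimum; unless something else is named they are given in electronic energy, in the gas phase, at ωB97M-V/def2-TZVP//B3LYP-D3(BJ)/def2-SVP. For this step the calculation gives a barrier of 33.9 kcal/mol in electronic energy above the reactant at its lowest located minimum at ωB97M-V/def2-TZVP//B3LYP-D3(BJ)/def2-SVP in the gas phase.

What happens to that figure when the bare electronic energy is left behind? Zero-point energy comes in next, and the step has a barrier of 32.8 kcal/mol in electronic energy with zero-point energy above the reactant at its lowest located minimum at ωB97M-V/def2-TZVP//B3LYP-D3(BJ)/def2-SVP in the gas phase. The next kind of energy gives a barrier of 32.4 kcal/mol in enthalpy above the reactant at its lowest located minimum at ωB97M-V/def2-TZVP//B3LYP-D3(BJ)/def2-SVP in the gas phase. On the geometry's own level, going from electronic energy to enthalpy at B3LYP-D3(BJ)/def2-SVP in the gas phase lowers the barrier, counted from the reactant at its lowest located minimum, by 1.5 kcal/mol.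

Where does free energy place the saddle point? The harmonic treatment gives a barrier of 34.3 kcal/mol in free energy (harmonic, 1 atm) above the reactant at its lowest located minimum at ωB97M-V/def2-TZVP//B3LYP-D3(BJ)/def2-SVP in the gas phase. On the geometry's own level, going from electronic energy to free energy (harmonic, 1 atm) at B3LYP-D3(BJ)/def2-SVP in the gas phase moves the barrier, counted from the reactant at its lowest located minimum, by 0.4 kcal/mol, which counts as about the same.

What becomes of the soft vibrations? The treatment of low modes after Grimme gives each vibration an entropy between that of a harmonic oscillator and that of a free rotor, closer to the rotor the softer the vibration, while zero-point energy and enthalpy stay harmonic. With this treatment the step has a barrier of 33.6 kcal/mol in free energy (low modes after Grimme, 1 atm) above the reactant at its lowest located minimum at ωB97M-V/def2-TZVP//B3LYP-D3(BJ)/def2-SVP in the gas phase.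

How does the standard state enter? With harmonic vibrations, the calculation arrives at a barrier of 34.3 kcal/mol in free energy (harmonic, 1 M) above the reactant at its lowest located minimum at ωB97M-V/def2-TZVP//B3LYP-D3(BJ)/def2-SVP in the gas phase. With the low modes treated after Grimme, the step has a barrier of 33.6 kcal/mol in free energy (low modes after Grimme, 1 M) above the reactant at its lowest located minimum at ωB97M-V/def2-TZVP//B3LYP-D3(BJ)/def2-SVP in the gas phase.

One question remains: what do other levels of theory give on the same geometries? With the saddle point and the minima on both sides kept as optimised at B3LYP-D3(BJ)/def2-SVP, the barrier in electronic energy above the reactant at its lowest located minimum in the gas phase comes to 27.7 kcal/mol at B3LYP-D3(BJ)/def2-SVP, 34.7 kcal/mol at M06-2X/6-311+G(d,p), 35.6 kcal/mol at M06-2X/6-31G(d) and 33.9 kcal/mol at ωB97M-V/def2-TZVP.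

How does each of the two remaining levels stand against the level of the geometry? For the first, set against B3LYP-D3(BJ)/def2-SVP, M06-2X/6-311+G(d,p)//B3LYP-D3(BJ)/def2-SVP raises the barrier, counted from the reactant at its lowest located minimum, by 7.0 kcal/mol, both in electronic energy in the gas phase. For the second, set against B3LYP-D3(BJ)/def2-SVP, M06-2X/6-31G(d)//B3LYP-D3(BJ)/def2-SVP raises the barrier, counted from the reactant at its lowest located minimum, by 7.9 kcal/mol, both in electronic energy in the gas phase.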